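`C[C:6]#[N+:5][C-:7](c1ccc(Br)cc1)[CH:2]=[CH2:8]`

A methyl group sits on C6, a para-bromophenyl group and a vinyl group sit on C7, and the vinyl group ends in the unsubstituted methylene C8, all as drawn in `C[C:6]#[N+:5][C-:7](c1ccc(Br)cc1)[CH:2]=[CH2:8]>>C[C:6]1=[N:5][C:7](c2ccc(Br)cc2)=[CH:2][CH2:8]1`. As drawn, from left to right, this step is a 1,5-electrocyclisation of a C-vinyl nitrile ylide. The reactant, `[CH2:8]=[CH:2][C-:7]([N+:5]#[C:6]C)c1ccc(Br)cc1`, is an open chain that runs from C6 through N5, C7 and C2 to C8. It is neutral overall, with a formal positive charge on N5 and a formal negative charge on C7. C6 and N5 are joined by a triple bond in this structure. The product, `C[C:6]1=[N:5][C:7](c2ccc(Br)cc2)=[CH:2][CH2:8]1`, bears no formal charges. It is a five-membered ring with one nitrogen atom in it. The two ends of the chain are joined: C6-C8 forms, the one new bond of the step. C6-N5 is a double bond on the product side. C7-C2 rises to a double bond, and C2-C8 drops to a single bond. No pair of atoms bonded in the reactant stands apart in the product, so the drawing shows no bond that breaks outright. In this class one molecule becomes another; a single level serves throughout, B3LYP-D3(BJ)/def2-SVP in the gas phase, for geometries and harmonic frequencies too; both reaction energies are differences between the reactant and the product, each at its lowest located minimum, product side less reactant side. For this step the calculation gives a reaction energy of -43.2 kcal/mol in electronic energy and of -41.3 kcal/mol with zero-point energy: its correction is +1.9 kcal/mol. Zero-point energy is what vibrations hold even at absolute zero; the number of molecules stays the same, so no free motion is traded for vibration: the correction comes from vibrations that have grown stiffer or softer. Over 14,077 computed steps of every class in which one molecule becomes another (up to 26 non-hydrogen atoms), the correction has a median of 0.0 kcal/mol, and four in five lie between -0.9 kcal/mol and +1.8 kcal/mol; a step of an unknown class can go by its electronic reaction energy alone, give or take 1.8 kcal/mol. In this one class 99 steps are counted: median correction +1.9 kcal/mol, four fifths of them between +1.6 kcal/mol and +2.1 kcal/mol; the step told here stands inside that range. Knowing the class sharpens the estimate: add 1.9 kcal/mol to the electronic reaction energy of a further step to reach the one with zero-point energy, margin 0.3 kcal/mol (how far that range reaches from its median); a margin here is on the correction alone, not on the reaction energy's own accuracy. On this step the coarser rule adds nothing: -43.2 kcal/mol against -41.3 kcal/mol computed, 1.9 kcal/mol apart, outside the coarser rule's margin of 1.8 kcal/mol. With the class's median, -43.2 kcal/mol plus 1.9 kcal/mol, the estimate for this step, -41.3 kcal/mol, meets the computed value to the tenth; here the class's rule comes nearer. This step's electronic reaction energy is better taken from ωB97M-V/def2-TZVP, which on the same geometries gives -52.4 kcal/mol.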